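`COC(=O)[C:4](/[CH:8]=[N:5]/c1ccc(OC)cc1)=[N+:7]=[N-:9]`

The bonds to be made or altered are N5-N9, C8-C4, N5-C8, C4-N7 and N7-N9, all of them in this reaction: `COC(=O)[C:4](/[CH:8]=[N:5]/c1ccc(OC)cc1)=[N+:7]=[N-:9]>>COC(=O)[c:4]1[cH:8][n:5](-c2ccc(OC)cc2)[n:9][n:7]1`. The step drawn here, read from left to right, is a ring closure of an alpha-diazoimine to a 1,2,3-triazole. The reactant is an open chain built around C4. This carbon bears a methyl ester group, the diazo unit through N7, and C8. C8 carries one hydrogen and is joined to C4 by a single bond and to N5 by a double bond. N5 is the imine nitrogen, and it bears a para-methoxyphenyl group. In the diazo unit, C4 is double-bonded to N7 and N7 is double-bonded to N9. As drawn, N7 carries a formal positive charge and N9 a formal negative charge. N9 is the terminal atom of the unit, with N7 as its sole neighbour. The chain running from N5 through C8, C4 and N7 to N9 has five atoms, with N5 and N9 at its two ends. Reactant and product are isomers: no atom enters or leaves. None of the bonds within the ester group or the aryl ring changes as drawn. N5-N9 forms as the new bond, and it joins the two ends of the chain. N5-C8 and C4-N7 each drop to a single bond, and C8-C4 rises to a double bond. N7-N9 is drawn as a double bond on both sides of the arrow. The product has a new five-membered ring of C4, C8, N5, N9 and N7, and it is drawn with formal charges on none of its atoms. In it, C4 bears the ester group, C8 its hydrogen, and N5 the para-methoxyphenyl group. The geometries come from B3LYP-D3(BJ)/def2-SVP; the barriers, electronic energies in the gas phase, count from the reactant at its lowest located minimum. +1.1 kcal/mol: by so much this step's barrier moves from B3LYP-D3(BJ)/def2-SVP, 6.8 kcal/mol, to B3LYP-D3(BJ)/def2-TZVP, 7.9 kcal/mol. The 64 steps of its class computed alike show +1.0 kcal/mol in the median for that change, eight of ten between +0.4 kcal/mol and +1.3 kcal/mol: this step lies inside that span. The barrier at B3LYP-D3(BJ)/def2-SVP with the class's median added came within 0.6 kcal/mol of the barrier at B3LYP-D3(BJ)/def2-TZVP in eight of ten or more of these steps: allow for as much on a next step of the class. This step's own sum, 7.8 kcal/mol, misses its barrier at B3LYP-D3(BJ)/def2-TZVP by 0.1 kcal/mol: within the allowance.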